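The alkyne `CC(C)(c1cccc(Cl)c1)[C:3]#[CH:6]` ends in C6, which carries one hydrogen. The other alkyne carbon, C3, carries a quaternary carbon with two methyl groups and a chlorophenyl ring, the chlorine standing meta to the point of attachment. In the partner, `C[S:7][OH:1]`, S7 carries a methyl group and O1, and O1 carries H1.

Drawn in full, the step is `CC(C)(c1cccc(Cl)c1)[C:3]#[CH:6].C[S:7][OH:1]>>CC(C)(c1cccc(Cl)c1)/[CH:3]=[CH:6]/[S@:7](C)=[O:1]`.

The step drawn here, read from left to right, is a syn addition of a sulfenic acid to an alkyne over five centres, giving the vinyl sulfoxide.

Reading the two sides against each other, C3-H1 and C6-S7 are new bonds, and O1-H1 breaks. H1 therefore ends on C3, and S7 ends on C6. The methyl group and O1 both stay on S7, the C3-C6 triple bond drops to a double bond, and the product is drawn with a double bond between S7 and O1. Each of the two alkyne carbons carries one hydrogen on the product side.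

The saddle point of this step and the minima on both sides were optimised at B3LYP-D3(BJ)/def2-SVP. Every other level named below is a single point on those geometries. What does going to each of those levels do to the barrier? How high is the barrier at each one? And what becomes of the reaction energy?

The level is B3LYP-D3(BJ)/def2-SVP in the gas phase, the energies are given in electronic energy and a barrier is counted from the separated molecules, unless something else is named.

Begin with the single point at B3LYP/6-31G(d). What does it do to the barrier of this step?

With B3LYP-D3(BJ)/def2-SVP as the reference, B3LYP/6-31G(d)//B3LYP-D3(BJ)/def2-SVP gives a barrier, counted from the separated molecules, that is 7.7 kcal/mol higher, in electronic energy in the gas phase.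

Now the second single point. What does going there do?

With B3LYP-D3(BJ)/def2-SVP as the reference, M06-2X/6-31G(d)//B3LYP-D3(BJ)/def2-SVP gives a barrier, counted from the separated molecules, that is 6.3 kcal/mol higher, in electronic energy in the gas phase.

And the third single point: what does this one do?

With B3LYP-D3(BJ)/def2-SVP as the reference, ωB97X-D/6-311+G(d,p)//B3LYP-D3(BJ)/def2-SVP gives a barrier, counted from the separated molecules, that is 8.6 kcal/mol higher, in electronic energy in the gas phase.

With the shifts settled, how high does the saddle point stand at each level?

Keeping the structures of the saddle point and of the minima on both sides as B3LYP-D3(BJ)/def2-SVP gave them, the barrier in electronic energy above the separated molecules in the gas phase is 8.5 kcal/mol at B3LYP-D3(BJ)/def2-SVP, 16.2 kcal/mol at B3LYP/6-31G(d), 14.8 kcal/mol at M06-2X/6-31G(d) and 17.1 kcal/mol at ωB97X-D/6-311+G(d,p).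

What separates the two sides of the reaction, in the same order of levels? The optimised minima give a reaction energy that comes to -26.5 kcal/mol between the separate, relaxed molecules of the two sides, in electronic energy at B3LYP-D3(BJ)/def2-SVP in the gas phase. The first single point gives a reaction energy that comes to -24.4 kcal/mol between the separate, relaxed molecules of the two sides, in electronic energy at B3LYP/6-31G(d)//B3LYP-D3(BJ)/def2-SVP in the gas phase. The second gives a reaction energy that comes to -26.1 kcal/mol between the separate, relaxed molecules of the two sides, in electronic energy at M06-2X/6-31G(d)//B3LYP-D3(BJ)/def2-SVP in the gas phase. The third gives a reaction energy that comes to -24.3 kcal/mol between the separate, relaxed molecules of the two sides, in electronic energy at ωB97X-D/6-311+G(d,p)//B3LYP-D3(BJ)/def2-SVP in the gas phase. Outside that comparison, ωB97M-V/def2-TZVP, which benchmarks usually find more accurate, gives this step a barrier of 14.7 kcal/mol and a reaction energy of -31.3 kcal/mol on the same geometries.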